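`CS(=O)(=O)[C:6]([CH:2]=[CH2:9])=[CH2:8].O=C/[CH:7]=[CH:1]/Cl`

Two bonds have to be made: C9-C1 forms, and C8-C7 forms as well. Of the bonds already present, C2-C6 rises to a double bond, C9-C2 drops to a single bond, C6-C8 drops to a single bond, and C1-C7 drops to a single bond. The atoms involved belong to two molecules. The diene is `CS(=O)(=O)[C:6]([CH:2]=[CH2:9])=[CH2:8]`, a chain of four carbons running C8, C6, C2, C9, with a double bond at each end. Its two termini, C8 and C9, are unsubstituted methylene ends. The inner carbon C6 carries a methylsulfonyl group, and the inner carbon C2 carries one hydrogen. The alkene is `O=C/[CH:7]=[CH:1]/Cl`. Each of its two carbons carries one hydrogen and one further group: C1 bears a chlorine atom, C7 bears a formyl group, and the two groups are drawn trans across the double bond. Each new connection therefore joins a methylene end of the diene to a substituted carbon of the alkene: C9 meets the chlorine-bearing C1, and C8 meets the formyl-bearing C7. The product is `CS(=O)(=O)[C:6]1=[CH:2][CH2:9][C@@H:1](Cl)[C@H:7](C=O)[CH2:8]1`, a six-membered carbocycle whose ring atoms run C6, C2, C9, C1, C7, C8. C6 and C2 are its two alkene carbons, and the methylsulfonyl group stays on C6. C8 and C9 are now ring methylene groups. C1 and C7 are adjacent stereocentres, with the chlorine atom on C1 and the formyl group on C7. Going round the ring, C8 alone separates C7 from C6, and C1 stands opposite C6. As drawn, this reaction is a Diels-Alder reaction; a card of that class is counted over 50 such reactions that we have computed ourselves, each with a path that joins its two ends; all of them are computed here along the path that puts the dienophile's carbonyl, cyano or nitro group exo (away from the diene's inner carbons) and places the carbon that bears it 1,3 to the diene's substituted carbon on the new ring, and pair a 2-substituted open-chain diene with an (E)-1,2-disubstituted alkene. At ωB97M-V/def2-TZVP//B3LYP-D3(BJ)/def2-SVP in the gas phase, all energies are electronic; a barrier counts from the separated molecules. The card's median barrier is 19.4 kcal/mol, and eight of ten of its barriers lie between 16.4 kcal/mol and 24.2 kcal/mol. As an estimate for a member left out, the median of the others has a mean absolute error of 2.6 kcal/mol; for 54% of the members it lies within two kcal/mol. Left out in its turn, this reaction is given 19.4 kcal/mol. Computed for this reaction itself, the barrier is 16.5 kcal/mol. That lies at the lower edge of the span of the card's middle eight tenths. The estimate came out 2.9 kcal/mol too high, a miss about as large as the card's mean error of 2.6 kcal/mol. At the saddle point, C9-C1 measures 2.07 Å to 2.18 Å in eight of ten of the card's reactions, 2.13 Å by the card's estimate and 2.12 Å in the calculation; C8-C7 measures 2.26 Å to 2.47 Å in eight of ten of the card's reactions, 2.38 Å by the card's estimate and 2.44 Å in the calculation. As judged by how far its bonds have changed, the saddle point is early.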